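Student: I have one saddle point for this cycloaddition; what barrier do I get when other levels are applied to it?

Tutor: Begin with the molecules as drawn. The diene `COC/[CH:6]=[CH:3]/[CH:8]=[CH2:7]` has a free methylene end at C7, while its other end, C6, carries a methoxymethyl group. The alkene partner `O=C[CH:4]=[CH2:9]` has a methylene end at C9, and C4 next to it bears the aldehyde group. The product `COC[C@@H:6]1[CH:3]=[CH:8][CH2:7][CH2:9][C@H:4]1C=O` tells us what has to happen. Two bonds form: C7-C9 is a new bond between the two methylene ends, and C6-C4 is a new bond between the two substituted carbons. C7-C8, C3-C6 and C9-C4 each drop to a single bond, and C8-C3 rises to a double bond. In the product the methoxymethyl group and the aldehyde group stand on neighbouring ring carbons.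

At the saddle point the reacting atoms form a ring of six atoms, the diene is s-cis and the approach is exo. The saddle point and the minima on both sides were optimised at B3LYP-D3(BJ)/def2-SVP; every other level is a single point on those structures.

How high is the barrier at each level? What does each level give for the reaction energy? Before any energy, the convention: barriers are counted from the separated molecules; unless something else is named they are given in electronic energy, in the gas phase, at B3LYP-D3(BJ)/def2-SVP.

For the barriers, with the saddle point and the minima on both sides kept as optimised at B3LYP-D3(BJ)/def2-SVP, the barrier in electronic energy above the separated molecules in the gas phase comes to 9.6 kcal/mol at B3LYP-D3(BJ)/def2-SVP, 14.2 kcal/mol at M06-2X/6-311+G(d,p), 15.9 kcal/mol at M06-2X/def2-TZVP, 8.1 kcal/mol at PBE0-D3(BJ)/def2-SVP, 11.4 kcal/mol at PBE0-D3(BJ)/def2-TZVP and 17.3 kcal/mol at ωB97M-V/def2-TZVP.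

Now the reaction energies. The geometry's own level yields a reaction energy in electronic energy between the separate, relaxed molecules of the two sides at B3LYP-D3(BJ)/def2-SVP in the gas phase that comes to -45.1 kcal/mol. Next stands a reaction energy in electronic energy between the separate, relaxed molecules of the two sides at M06-2X/6-311+G(d,p)//B3LYP-D3(BJ)/def2-SVP in the gas phase that comes to -46.3 kcal/mol. Then comes a reaction energy in electronic energy between the separate, relaxed molecules of the two sides at M06-2X/def2-TZVP//B3LYP-D3(BJ)/def2-SVP in the gas phase that comes to -43.9 kcal/mol. The calculation also has a reaction energy in electronic energy between the separate, relaxed molecules of the two sides at PBE0-D3(BJ)/def2-SVP//B3LYP-D3(BJ)/def2-SVP in the gas phase that comes to -55.4 kcal/mol. Beside it stands a reaction energy in electronic energy between the separate, relaxed molecules of the two sides at PBE0-D3(BJ)/def2-TZVP//B3LYP-D3(BJ)/def2-SVP in the gas phase that comes to -48.2 kcal/mol. The list closes with a reaction energy in electronic energy between the separate, relaxed molecules of the two sides at ωB97M-V/def2-TZVP//B3LYP-D3(BJ)/def2-SVP in the gas phase that comes to -46.0 kcal/mol.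

What remains is each shift against the geometry's own level, in the same order. Going from B3LYP-D3(BJ)/def2-SVP to M06-2X/6-311+G(d,p)//B3LYP-D3(BJ)/def2-SVP, in electronic energy in the gas phase, raises the barrier, counted from the separated molecules, by 4.6 kcal/mol. Going from B3LYP-D3(BJ)/def2-SVP to M06-2X/def2-TZVP//B3LYP-D3(BJ)/def2-SVP, in electronic energy in the gas phase, raises the barrier, counted from the separated molecules, by 6.3 kcal/mol. Going from B3LYP-D3(BJ)/def2-SVP to PBE0-D3(BJ)/def2-SVP//B3LYP-D3(BJ)/def2-SVP, in electronic energy in the gas phase, lowers the barrier, counted from the separated molecules, by 1.5 kcal/mol. Going from B3LYP-D3(BJ)/def2-SVP to PBE0-D3(BJ)/def2-TZVP//B3LYP-D3(BJ)/def2-SVP, in electronic energy in the gas phase, raises the barrier, counted from the separated molecules, by 1.9 kcal/mol. Going from B3LYP-D3(BJ)/def2-SVP to ωB97M-V/def2-TZVP//B3LYP-D3(BJ)/def2-SVP, in electronic energy in the gas phase, raises the barrier, counted from the separated molecules, by 7.7 kcal/mol.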